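I look at the two reactants, `C/[CH:5]=[CH:7]\N` and `N[CH2:3][NH2:9]`, and I retell the forecaster's first thought. The forecaster pictured a double hydrogen transfer through a ring of six atoms. I check that against the drawing. The ring holds H3, C5, C7, H9, N9 and C3. That is six atoms. Good.

Now I go through the bonds as drawn. C3-H3 breaks. H3-C5 forms. N9-H9 breaks. H9-C7 forms. C3-N9 rises to a double bond. C7-C5 drops to a single bond. The products are `[H]/[N:9]=[CH:3]/N` and `C[CH2:5][CH2:7]N`. Two hydrogens change partner, nothing else does.

Next, how the forecaster weighed the electrons. The forecaster reasoned that C5 should be the electron-rich carbon of the double bond. It reasoned that C7 would be the carbon keener to accept a hydride. The forecaster judged H3 to be hydridic and H9 to be protic. To the forecaster the pairing of hydrogens and carbons was therefore mismatched. It reasoned that neither hydrogen could run away from the other, so the two transfers should stay close to synchronous. It expected this mismatch to push the barrier up. It thought that the two amino groups on C3 would pull the barrier back down, and that the conjugation growing in the nitrogen-carbon product would do the same. The forecaster thought that the methyl group on C5 would not help. From these weights it guessed one value for the barrier.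

Then the geometry. The forecaster expected C3-H3 to be stretched beyond a normal carbon-hydrogen length at the saddle point. It expected the H9 transfer to be slightly more advanced, since it thought that a nitrogen-hydrogen bond would break more easily toward C7. It guessed a length for H9-C7 on that reasoning. The forecaster assumed that the reaction would give off a moderate amount of energy. With both transfers pictured as about equally done, it expected a central transition state.

That is the forecast. Now I turn to the calculation, geometry before energy. At the saddle point the calculation gives lengths of 1.27 Å for H3-C5 and 1.54 Å for H9-C7 and 1.50 Å for C3-H3 and 1.18 Å for N9-H9 at the transition state. I want these four distances set against each other. Among the two new bonds, H3-C5 at the transition state, 1.27 Å, is shorter than H9-C7, 1.54 Å. Between the H9 contact and the stretched bond at C3, C3-H3 at the transition state, 1.50 Å, is shorter than H9-C7, 1.54 Å.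

Distances alone do not tell me each bond's share. I need bond orders, and I need to say what they are: charges are IAO charges and bond orders are Wiberg bond orders in the IAO basis, at B3LYP-D3(BJ)/def2-SVP on the data set's geometries. For the H3 side, C3-H3 has made 63% of its change in bond order at the transition state, and H3-C5 has made 61% of its change in bond order. For the H9 side, N9-H9 has made 35% of its change in bond order, and H9-C7 has made 33% of its change in bond order. Comparing the two new bonds: H3-C5 is further along than H9-C7 at the transition state. Comparing the two old bonds: at the transition state, N9-H9 is less advanced than C3-H3. So the guess that the H9 transfer would be slightly more advanced does not hold. The transfers are also less synchronous than the forecaster expected. As an overall figure, on average the four forming and breaking bonds stand at 48% of their change in bond order at the transition state. The two heavy-atom bonds of the ring show a bond order of 1.30 for C3-N9 and a bond order of 1.26 for C7-C5. I also look at the two hydrogens themselves: the calculation gives a charge of 0.10 e on H3 and a charge of 0.18 e on H9.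

Now the energies. I fix the convention before I name any: barriers are counted from the separate reactants, each as the data set optimised it on its own; unless something else is named they are given in electronic energy, in the gas phase, at B3LYP-D3/TZVP. The energies are the RGD1 data set's own, at B3LYP-D3/TZVP; the set assigned the saddle point to this reaction with a trained classifier and reports no path followed from it at a DFT level; bond orders and charges are ours, at B3LYP-D3(BJ)/def2-SVP on the data set's geometries. The calculation gives a barrier of 45.2 kcal/mol in electronic energy at B3LYP-D3/TZVP in the gas phase (above the separate reactants, each as the data set optimised it on its own). For the two sides it gives a reaction energy of -9.9 kcal/mol in electronic energy at B3LYP-D3/TZVP in the gas phase (between the molecules of the two sides, each as the data set optimised it on its own). For the back reaction it gives a reverse barrier of 55.2 kcal/mol in electronic energy at B3LYP-D3/TZVP in the gas phase (above the separate products, each as the data set optimised it on its own).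

I go through the guesses one at a time. On the look of the saddle point: the blind forecast that the transition state would be central holds: the transition state is central. On the bond at C3: the blind forecast of 1.35 Å for C3-H3 at the transition state came out 0.15 Å too short, which counts as a hit. On the bond at C7: the forecast of 1.45 Å for H9-C7 came out 0.09 Å too short, which counts as a hit. On the height of the climb: the blind forecast of 30.0 kcal/mol for the barrier in electronic energy at B3LYP-D3/TZVP in the gas phase (above the separate reactants, each as the data set optimised it on its own) came out 15.2 kcal/mol too low.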